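Which bonds have to be made and broken, and between which labelled atoms, in `o1[cH:2][cH:3][cH:9][cH:5]1.COC(=O)[C:6](Cl)=[CH2:8]>>COC(=O)[C@@:6]1(Cl)[C@@H:5]2O[C@@H:2]([CH:3]=[CH:9]2)[CH2:8]1`?

As drawn, from left to right, this step is a Diels-Alder reaction.

C2-C8 and C5-C6 are the two bonds that form, and no atom leaves its partner. C2-C3 and C9-C5 each drop to a single bond, as does C8-C6, and C3-C9 rises to a double bond.

What are the two molecules on the left? `[cH:9]1[cH:3][cH:2]o[cH:5]1` is furan, a five-membered ring of one oxygen and the four carbons C2, C3, C9 and C5, with C2 and C5 bonded to the oxygen. `[CH2:8]=[C:6](Cl)C(=O)OC` is a chlorinated acrylate ester: C8 is its methylene end, and C6 carries a chlorine and the methyl ester group.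

What stands on the right? `COC(=O)[C@:6]1(Cl)[CH2:8][C@@H:2]2[CH:3]=[CH:9][C@H:5]1O2` is a bicyclic ether. Its six-membered carbon ring runs through C2, C3, C9, C5, C6 and C8, and the oxygen bridges C2 and C5.

What sits at the reacting atoms in this product? C2 and C5 each carry one hydrogen, C8 is a methylene group, and C6 bears no hydrogen. The drawing gives C2, C5 and C6 each a defined configuration.

All energies are electronic energies in the gas phase; reaction energies are differences between the separate, relaxed molecules of the two sides; both levels are run on one set of geometries, from B3LYP-D3(BJ)/def2-SVP.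

This step's reaction energy is -10.2 kcal/mol at M06-2X/def2-TZVP and -14.4 kcal/mol at ωB97M-V/def2-TZVP: a shift of -4.2 kcal/mol.

For this class (4,069 counted steps), the median shift is -2.7 kcal/mol, with eight of ten between -4.1 kcal/mol and -1.8 kcal/mol; this step is among those counted and lies under that span.

As to a further step of the class, the reaction energy at ωB97M-V/def2-TZVP is estimated as the one at M06-2X/def2-TZVP less 2.7 kcal/mol, give or take 1.4 kcal/mol (how far that span reaches from its median); such a margin covers the move from one level to the other and says nothing of the error left at the second.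

Worked on this step, -10.2 kcal/mol less 2.7 kcal/mol makes -12.9 kcal/mol; the value computed at ωB97M-V/def2-TZVP is -14.4 kcal/mol, a gap of 1.5 kcal/mol, outside the margin.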